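Which bonds have to be made and broken in `C=C/[CH:4]=[N+:2](/C)[CH2-:1].N#CC[CH:9]=[CH2:7]>>C=C[C@@H:4]1[N:2](C)[CH2:1][C@@H:9](CC#N)[CH2:7]1`? C4-C7 forms, and C1-C9 forms. No bond breaks as drawn: C4-N2 drops to a single bond, and C7-C9 drops to a single bond. N2-C1 is drawn single on both sides of the arrow.

The step drawn here, read from left to right, is a 1,3-dipolar cycloaddition of an azomethine ylide to an alkene.

What does the first molecule bring to the reacting atoms? The azomethine ylide `C=C/[CH:4]=[N+:2](\[CH2-:1])C` has a chain of three reacting atoms: C4, N2 and C1. N2 carries the formal positive charge and a methyl group. C1 is a methylene end with the formal negative charge. C4 bears one hydrogen and a vinyl group, and the double bond of that vinyl group is the same on both sides of the arrow.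

What does the second molecule bring? The alkene `[CH2:7]=[CH:9]CC#N` offers its double bond, C7-C9. C7 is a methylene end. C9 bears one hydrogen and a cyanomethyl group, and the cyano group stays as drawn.

Which end meets which? The methylene end C7 meets C4, the carbon with the vinyl group. C9, the carbon with the cyanomethyl group, meets the methylene end C1. In the calculation, the saddle point has its reacting atoms in a ring of five atoms, and its shape is endo.

What is new in the product? In `C=C[C@H:4]1[CH2:7][C@H:9](CC#N)[CH2:1][N:2]1C`, a five-membered ring of N2, C1, C9, C7 and C4 has closed, and the formal charges are gone. N2 is a neutral ring nitrogen with its methyl group, while C4 and C9 are stereocentres as drawn, bearing the vinyl and cyanomethyl groups.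

On geometries from B3LYP-D3(BJ)/def2-SVP throughout: electronic energies in the gas phase, with barriers from the complex of the two partners. The two molecules first bind to a complex that lies 6.5 kcal/mol below them at M06-2X/def2-TZVP; from the separated molecules the saddle point stands at 0.0 kcal/mol: the barriers here count from the complex, where the climb starts.

Between M06-2X/def2-TZVP and ωB97M-V/def2-TZVP this step's barrier moves by -0.7 kcal/mol: from 6.5 kcal/mol to 5.8 kcal/mol. Of its class 308 steps are computed alike: for them that move has a median of -0.3 kcal/mol, and eight of ten lie between -0.6 kcal/mol and +0.2 kcal/mol: this step lies under the lower end of that span. A small median move, -0.3 kcal/mol: what counts on a next step of this class computed alike is the allowance, 0.5 kcal/mol around the barrier at M06-2X/def2-TZVP with the median added: it held in eight of ten or more of these steps. On this step itself 6.5 kcal/mol with the median added gives 6.2 kcal/mol, 0.4 kcal/mol from the 5.8 kcal/mol at ωB97M-V/def2-TZVP: within that allowance; that allowance is the span's longer side: a step can lie beyond the nearer end of the span and within the allowance; taken as it is, the barrier at M06-2X/def2-TZVP misses that at ωB97M-V/def2-TZVP by 0.7 kcal/mol; this step is itself among the 308 steps counted.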